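The exam question: trace the step `C[C:3](=[O:1])[CH:7]1[NH:8][C:2]1(C)C#N>>C/[C:3]([OH:1])=[CH:7]/[N:8]=[C:2](/C)C#N` from the reactant end to the product end, and state its barrier and the sequence of its bond changes.

As drawn, C7 carries an acetyl group, whose carbonyl carbon is C3 and whose oxygen is O1. C2 carries a methyl group and a cyano group. N8 carries H8 and shares a three-membered ring with C2 and C7. Comparing the two sides, O1-H8 forms while N8-H8 and C2-C7 break. C2-N8 rises to a double bond, C3-C7 rises to a double bond, and C3-O1 drops to a single bond. The result is an open chain with a hydroxyl group on C3.

From these structures the forecaster reasoned that the acetyl and cyano groups would stabilise the open form as C2-C7 stretched. It reasoned that C2-C7 would lengthen before the hydrogen needed to move, and that O1 would become basic enough to pull H8 only in a later phase. The forecaster expected C2-C7 to change before N8-H8, on a path in two stages. The forecaster judged that the transition state would be central. The forecaster thought that a carbon-carbon bond broken without external help would set the height of the barrier.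

Now the path itself, from the reactant end. What follows is electronic energy at B3LYP-D3(BJ)/def2-SVP in the gas phase wherever nothing else is named, with each barrier counted from the minimum at the reactant end of the path. The bond orders are of Wiberg's kind, in the IAO basis and the charges are IAO charges. The atoms to watch on the way are H8, N8, O1 and the ring carbons C2 and C7. 3% into the stretch of the path in which the bonds change, the electronic energy at B3LYP-D3(BJ)/def2-SVP in the gas phase stands at 11.9 kcal/mol above the minimum at the reactant end of the path; O1-H8 is 1.78 Å long (bond order 0.08), N8-H8 is 1.04 Å long (0.82), C2-C7 is 1.60 Å long (0.84). The same three bonds, O1-H8, N8-H8 and C2-C7, are the ones to read at the next point. 50% into that stretch the energy stands at 48.2 kcal/mol; O1-H8 is 1.04 Å long (bond order 0.65), N8-H8 is 1.71 Å long (0.20), C2-C7 is 1.79 Å long (0.52). At 50% of that stretch the path is not yet at its end: the energy there lies 50.5 kcal/mol above the minimum at the product end of the path. The step has a -2.3 kcal/mol reaction energy in electronic energy between the minima at the two ends of the path at B3LYP-D3(BJ)/def2-SVP in the gas phase.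

Where does the transition state lie? The transition state comes at 55% of the stretch of the path in which the bonds change. The blind forecast that the transition state would be central does not hold: judged by how far the bond changes have come, the transition state is late.

How high does the path climb? The climb comes out as a barrier in electronic energy above the minimum at the reactant end of the path at B3LYP-D3(BJ)/def2-SVP in the gas phase that comes to 48.4 kcal/mol. Beside it the calculation gives a barrier in electronic energy above the minimum at the reactant end of the path at ωB97M-V/def2-TZVP//B3LYP-D3(BJ)/def2-SVP in the gas phase that comes to 52.7 kcal/mol. On the height of the climb, the blind forecast of 33.0 kcal/mol for the barrier in electronic energy above the minimum at the reactant end of the path at B3LYP-D3(BJ)/def2-SVP in the gas phase came out 15.4 kcal/mol too low.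

In what sequence do the bonds change? O1-H8 reaches half of its change at 31% of the stretch of the path in which the bonds change, N8-H8 reaches half of its change at 32% of that stretch, and C2-C7 reaches half of its change at 55% of that stretch. Along the path C2-C7 lags behind O1-H8. The sequence: the blind forecast that C2-C7 would change before N8-H8 along the path does not hold: along the path C2-C7 lags behind N8-H8. As for the shape of the path, the forecast that the path would run in two stages does not hold: along the path the bonds change in one stage. On the same geometries the more reliable ωB97M-V/def2-TZVP gives this step a reaction energy of +5.2 kcal/mol. In electronic energy the path therefore ends above its start, not below.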